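The bonds to be made, and those that change their order, are read from the labelled reaction `CC[N+:9](=[CH2:4])[O-:8].C[C:2]#[CH:1]>>CC[N:9]1[CH2:4][CH:1]=[C:2](C)[O:8]1`. The step drawn here, read from left to right, is a 1,3-dipolar cycloaddition of a nitrone to an alkyne. C4-C1 and O8-C2 are the two bonds that form, each joining an end of one molecule to an end of the other. The nitrone `CC[N+:9](=[CH2:4])[O-:8]` has a chain of three reacting atoms: C4, N9 and O8. C4 is a methylene end, joined to N9 by a double bond. N9 carries the ethyl group and the formal positive charge, and O8, joined to N9 by a single bond, carries the formal negative charge. The alkyne `C[C:2]#[CH:1]` is propyne, with a triple bond between C1 and C2. C1 is the terminal carbon and bears a hydrogen; C2 bears the methyl group. The labels pair the ends of the two molecules: the methylene carbon C4 meets the hydrogen-bearing C1, and the negatively charged O8 meets the methyl-bearing C2. At the saddle point the reacting atoms form a ring of five atoms: C4, C1, C2, O8 and N9. C4-N9 drops to a single bond, and C1-C2 drops to a double bond. N9-O8 is drawn as a single bond on both sides of the arrow. The product `CC[N:9]1[CH2:4][CH:1]=[C:2](C)[O:8]1` has a new five-membered ring and no formal charge on any atom. In it C4 remains a methylene, now bonded to C1; C1 keeps its hydrogen; C2 keeps its methyl group and now bears O8; N9 keeps its ethyl group. The geometries come from B3LYP-D3(BJ)/def2-SVP; the barriers, electronic energies in the gas phase, count from the separated molecules. The barrier of this step: 8.8 kcal/mol at B3LYP-D3(BJ)/def2-SVP; 13.1 kcal/mol at B3LYP-D3(BJ)/def2-TZVP; the move, +4.3 kcal/mol. For that change the class's median is +4.6 kcal/mol over 194 steps computed alike; eight of ten lie between +3.8 kcal/mol and +5.4 kcal/mol; this step lies inside that span. What to allow for on a next step of this class computed alike: 0.8 kcal/mol around the barrier at B3LYP-D3(BJ)/def2-SVP with the class's median added, as in eight of ten or more of these steps. For this step the sum is 13.4 kcal/mol and the barrier at B3LYP-D3(BJ)/def2-TZVP 13.1 kcal/mol: 0.3 kcal/mol apart, within the allowance.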